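What could the forecaster see, and what was hidden? It saw the drawn structures, the list of bonds that change and the question asked. It saw no energy and no geometry. The reactant is `N#C[C@H:8]1[CH2:3]N=C[NH:6]1`, a five-membered ring in which C8 carries the cyano group and H8 and is bonded to N6 and to C3. The product is the open chain `[CH3:3]/N=C\[NH+:6]=[C:8]=C=[N-]`. Read off the drawings, C8-C3 breaks, C8-H8 breaks and C3-H8 forms, so the ring opens at its saturated edge and C3 ends as a methyl group. The three reacting atoms C8, H8 and C3 make a ring of three atoms at the transition state.

What did the forecaster make of this? The forecaster reasoned that the hydrogen would have to cross directly over the bond that is breaking. It expected the cyano group and N6 to give some support to C8, and it expected that support to fall short of paying for the two lost bonds. The forecaster concluded that the product, with its formal charges, would lie high above the reactant, and that the barrier would be very high as well. The forecaster inferred from this that the transition state should look like the product. It expected C8-C3 to be stretched past the midpoint of its cleavage, and it expected H8 to stand close to C3.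

What has to be known to test this? The geometry comes to mind at once, and the saddle point shows 1.34 Å for C3-H8 and 1.34 Å for C8-H8 and 2.35 Å for C8-C3 at the transition state. For reference, the calculation gives C8-C3 measuring 1.57 Å at the reactant end of the path and C8-H8 measuring 1.10 Å. How far has each bond changed? A convention is needed here: by bond order is meant the Wiberg bond order in the IAO basis, by charge the IAO charge, at B3LYP-D3(BJ)/def2-SVP. With that settled, C8-C3 has covered 72% of the way to its product bond order at the transition state, while C3-H8 has covered 48% of the way to its product bond order. For the third bond, C8-H8 has covered 49% of the way to its product bond order. As for the overall position, on average the three forming and breaking bonds stand at 56% of their change in bond order. Is there a hidden second phase? According to the calculation, the path has a single stage.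

Which motion carries the molecule over the top? The calculation gives a single imaginary frequency of 907i cm-1, and of the stretching of the three forming and breaking bonds in the imaginary mode, C3-H8 makes up 59%.

How high is the climb? A second convention applies: unless something else is named, an energy here is an electronic energy at ωB97M-V/def2-TZVP on geometries from B3LYP-D3(BJ)/def2-SVP in the gas phase, and a barrier is counted from the minimum at the reactant end of the path. The calculation gives a barrier of 77.7 kcal/mol in electronic energy above the minimum at the reactant end of the path at ωB97M-V/def2-TZVP//B3LYP-D3(BJ)/def2-SVP in the gas phase. The far end of the path is reached with a reaction energy of 55.5 kcal/mol in electronic energy between the minima at the two ends of the path at ωB97M-V/def2-TZVP//B3LYP-D3(BJ)/def2-SVP in the gas phase.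

Now the guesses, one at a time. On the height: the blind forecast of 80.0 kcal/mol for the barrier in electronic energy above the minimum at the reactant end of the path at ωB97M-V/def2-TZVP//B3LYP-D3(BJ)/def2-SVP in the gas phase came out 2.3 kcal/mol too high. On the hydrogen's new bond: the blind forecast of 1.45 Å for C3-H8 at the transition state came out 0.11 Å too long, which counts as a hit. On the opening ring bond: the forecast of 2.15 Å for C8-C3 came out 0.20 Å too short. On the look of the saddle point: the blind forecast that the transition state would be late does not hold: this is a central transition state.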